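In `C[Si](C)(C)[C:1](=[O:10])[CH:4]=[C:9]=[O:7].[CH2:6]=[O:2]>>C[Si](C)(C)[C:1]1=[CH:4][C:9](=[O:7])[O:2][CH2:6][O:10]1`, a trimethylsilyl group sits on C1, the carbonyl carbon of the silicon-bearing molecule, and one hydrogen sits on C4, the carbon between C1 and the ketene carbon C9. As drawn, from left to right, this step is a [4+2] cycloaddition of an alpha-oxoketene with a carbonyl compound to a 1,3-dioxin-4-one. The silicon-bearing reactant is the alpha-oxoketene: C1 carries the carbonyl oxygen O10 and is joined through C4 to C9, the central carbon of the ketene unit, which ends in O7. The other reactant is formaldehyde, in which C6 bears two hydrogens and is double-bonded to O2. The product is a single molecule with a six-membered ring. Its ring runs from C1 through C4, C9, O2 and C6 to O10, which closes back onto C1. O7 stands outside the ring as the carbonyl oxygen on C9, and C6 is now a methylene carbon between two ring oxygens. Two new bonds appear on the product side: O10-C6 forms and C9-O2 forms. No pair of atoms bonded in the reactants is wholly parted. C1-C4 rises to a double bond, while O10-C1, C4-C9 and C6-O2 each drop to a single bond. A reaction energy is the difference between the separate, relaxed molecules of the two sides; the comparison is of electronic energies in the gas phase; the two levels differ in how the energy is computed, not in the structures: the geometries are those of B3LYP-D3(BJ)/def2-SVP. For this step the calculation gives a reaction energy of -41.6 kcal/mol at M06-2X/def2-TZVP and of -39.3 kcal/mol at ωB97M-V/def2-TZVP; that is a shift of +2.3 kcal/mol. In this class, with 473 steps counted, the median shift is +1.9 kcal/mol, with eight of ten between +1.2 kcal/mol and +2.5 kcal/mol; this step is among those counted and lies inside that span. For a further step in this class, add 1.9 kcal/mol to the value at M06-2X/def2-TZVP, and the result estimates that step's reaction energy at ωB97M-V/def2-TZVP, allowing 0.7 kcal/mol, that span's farthest reach from its median; the margin is on the shift between the two levels alone, not on how accurate either level is. Worked on this step, -41.6 kcal/mol plus 1.9 kcal/mol makes -39.7 kcal/mol, where ωB97M-V/def2-TZVP gives -39.3 kcal/mol, 0.4 kcal/mol away, inside the margin.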